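Start with what is drawn. The reactant `C=C1[CH:9]2[N:2]=[N:8][C:3]12N` is a small fused bicycle. C3 and C9 are bonded to each other, and both are also bonded to the ring carbon that carries the exocyclic methylene group, so these three carbons make a three-membered ring. The same two carbons are tied together on the other side through the two nitrogens N2 and N8, which are drawn with a double bond between them. C3 bears an amino group. C9 bears a hydrogen. In the product `C=C1[CH:9]=[N:2][N:8]=[C:3]1N` a single five-membered ring is left. To get there, C3-C9 breaks. C9-N2 rises to a double bond and C3-N8 rises to a double bond. N8-N2 drops to a single bond.

What would one expect from these drawings alone? The forecaster reasoned that the opening is of a formally disfavoured electrocyclic type, which should cost something. The forecaster argued that the amino lone pair on the bridgehead should weaken the breaking bond. It reasoned that the methylene group would join into conjugation with the new double bonds as the bond lengthens. The forecaster thought that the release of ring tension would make the step give off a great deal of energy, so that the transition state should look like the reactant. Weighing these against each other, the forecaster guessed a barrier of ordinary height. Since only a single bond lengthens while the double bonds shift, the forecaster expected one smooth passage.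

Now along the path. For the bookkeeping, the level is B3LYP-D3(BJ)/def2-SVP in the gas phase and the energies are given in electronic energy, unless something else is named; a barrier is counted from the minimum at the reactant end of the path; bond orders are Wiberg bond orders in the IAO basis. The thing to watch is the bond shared by the two small rings. On the reactant side of the top, at 26% of the stretch of the path in which the bonds change the electronic energy at B3LYP-D3(BJ)/def2-SVP in the gas phase is 1.2 kcal/mol above the minimum at the reactant end of the path, with C3-C9 at 1.68 Å (bond order 0.71). Where is the top itself? By the calculation, the transition state comes at 45% of the stretch of the path in which the bonds change. On its position: the blind forecast that the transition state would be early holds: judged by how far the bond changes have come, the transition state is early.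

How high is it? The calculation gives a barrier of 1.7 kcal/mol in electronic energy above the minimum at the reactant end of the path at B3LYP-D3(BJ)/def2-SVP in the gas phase. With the second method on the same geometries the calculation gives a barrier of 4.5 kcal/mol in electronic energy above the minimum at the reactant end of the path at ωB97M-V/def2-TZVP//B3LYP-D3(BJ)/def2-SVP in the gas phase. On the height: the blind forecast of 18.0 kcal/mol for the barrier in electronic energy above the minimum at the reactant end of the path at B3LYP-D3(BJ)/def2-SVP in the gas phase came out 16.3 kcal/mol too high.

Beyond the top, look again at the same carbon-carbon contact and at the energy. By the calculation, at 78% of the stretch of the path in which the bonds change the electronic energy at B3LYP-D3(BJ)/def2-SVP in the gas phase is -2.2 kcal/mol above the minimum at the reactant end of the path, with C3-C9 at 1.92 Å (bond order 0.31). On the form of the path: the blind forecast that the path would run in one stage holds: the path runs in one stage.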